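`C[N:3]1[NH:5][CH:8]=[CH:9][N:2]1N`

Look with me at which bonds have to change. N3-N2 breaks, and it is the only bond that does; no new bond forms. Around it, N2-C9 rises to a double bond, C9-C8 drops to a single bond, and N5-C8 rises to a double bond. Here is the whole step with its labels: `C[N:3]1[NH:5][CH:8]=[CH:9][N:2]1N>>C[N-:3]/[NH+:5]=[CH:8]\[CH:9]=[N:2]/N`.

What does that do to the molecule? The reactant `C[N:3]1[NH:5][CH:8]=[CH:9][N:2]1N` is a ring of five atoms: N3, N5, C8, C9 and N2. N3 carries a methyl group, N2 an amino group, N5 a hydrogen. Cut the link between N3 and N2 and the ring is open, so the product `C[N-:3]/[NH+:5]=[CH:8]\[CH:9]=[N:2]/N` is a chain. As drawn, its N3 bears a formal negative charge and its N5 a formal positive one.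

Now the energies, and you need the convention before any of them: unless something else is named, an energy here is an electronic energy at B3LYP-D3(BJ)/def2-SVP in the gas phase, and a barrier is counted from the minimum at the reactant end of the path. The saddle point and the minima on both sides were optimised at B3LYP-D3(BJ)/def2-SVP; every other level you will hear is a single point on those structures.

Two questions are open. What does the barrier do when the dispersion term is taken out? And what happens to it at the other level of theory on offer?

Take the shifts ahead of the barriers. On the dispersion term, at B3LYP-D3(BJ)/def2-SVP, in electronic energy, the D3(BJ) dispersion term moves the barrier, counted from the minimum at the reactant end of the path, by 0.0 kcal/mol, which counts as about the same. Then the change of level: going from B3LYP-D3(BJ)/def2-SVP to M06-2X/def2-TZVP//B3LYP-D3(BJ)/def2-SVP, in electronic energy in the gas phase, raises the barrier, counted from the minimum at the reactant end of the path, by 11.8 kcal/mol.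

How high is the barrier itself, level by level? In the calculation, with the saddle point and the minima on both sides kept as optimised at B3LYP-D3(BJ)/def2-SVP, the barrier in electronic energy above the minimum at the reactant end of the path in the gas phase comes to 19.7 kcal/mol at B3LYP-D3(BJ)/def2-SVP, 19.8 kcal/mol at B3LYP/def2-SVP and 31.6 kcal/mol at M06-2X/def2-TZVP.

And where does the open chain lie relative to the ring? At the geometry's own level, the calculation finds a reaction energy in electronic energy between the minima at the two ends of the path at B3LYP-D3(BJ)/def2-SVP in the gas phase that comes to -18.2 kcal/mol. Leaving the dispersion term out, you get a reaction energy in electronic energy between the minima at the two ends of the path at B3LYP/def2-SVP//B3LYP-D3(BJ)/def2-SVP in the gas phase that comes to -19.0 kcal/mol. The remaining single point yields a reaction energy in electronic energy between the minima at the two ends of the path at M06-2X/def2-TZVP//B3LYP-D3(BJ)/def2-SVP in the gas phase that comes to -6.4 kcal/mol.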